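`[H]/[N:7]=[C:9](\C)[NH2:2].CO[C:8](C)=[CH2:1]`

Let us draw the ring in which the bonds change: C1, C8, N7, C9, N2 and H2, six atoms at the saddle point. The two molecules that meet are the amidine `[H]/[N:7]=[C:9](\C)[NH2:2]` and the enol ether `CO[C:8](C)=[CH2:1]`, and what comes out is `[H]/[N:2]=[C:9](\C)[NH:7][C:8](C)(OC)[CH3:1]`.

We read the changes off the drawings. N7 is the imine nitrogen of the amidine, and C8 is the alkene carbon that carries the methoxy group and a methyl group; here C8-N7 forms. H2 sits on the amino nitrogen N2, and across the ring lies the methylene end C1. So N2-H2 breaks and C1-H2 forms, which turns C1 into a methyl group. Inside the amidine, C9-N7 drops to a single bond and C9-N2 rises to a double bond. In the alkene, C8-C1 drops to a single bond. Two bonds form, one bond breaks, and all of it is drawn as one step.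

What do we want to know? How high is the saddle point above the two molecules, and how does that number depend on the level at which we ask?

We fix our convention before any energy goes on the board: energies are given in electronic energy at B3LYP-D3(BJ)/def2-SVP in the gas phase, unless something else is named, and a barrier is counted from the separated molecules. The saddle point and the minima on both sides are optimised there, and on its own geometries the calculation finds a barrier of 24.2 kcal/mol in electronic energy above the separated molecules at B3LYP-D3(BJ)/def2-SVP in the gas phase.

From here on nothing is optimised again; we keep these structures and ask the same question anew. We begin with the name that stands closest, where the computed value is a barrier of 30.9 kcal/mol in electronic energy above the separated molecules at B3LYP/def2-SVP//B3LYP-D3(BJ)/def2-SVP in the gas phase. Set against the geometry's own level, going from B3LYP-D3(BJ)/def2-SVP to B3LYP/def2-SVP//B3LYP-D3(BJ)/def2-SVP, in electronic energy in the gas phase, raises the barrier, counted from the separated molecules, by 6.7 kcal/mol.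

Then we turn to the remaining level, and there we write down a barrier of 31.8 kcal/mol in electronic energy above the separated molecules at ωB97M-V/def2-TZVP//B3LYP-D3(BJ)/def2-SVP in the gas phase. As for this shift, going from B3LYP-D3(BJ)/def2-SVP to ωB97M-V/def2-TZVP//B3LYP-D3(BJ)/def2-SVP, in electronic energy in the gas phase, raises the barrier, counted from the separated molecules, by 7.6 kcal/mol.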